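Which bonds change in `C[C:1](=[CH2:2])[CH-:4][N+:9]#[C:6]C(F)F>>C[C:1]1=[CH:4][N:9]=[C:6](C(F)F)[CH2:2]1`, what barrier does this step have in two kinds of calculation, and what allowance does a next step of its class need? C6-C2 has to be made, and no bond has to break. As drawn, from left to right, this step is a 1,5-electrocyclisation of a C-vinyl nitrile ylide. In the reactant, C1 carries a methyl group, a double bond to the methylene end C2 and a single bond to C4. C4 bears one hydrogen and the formal negative charge. N9, bonded to C4, bears the formal positive charge and a triple bond to C6, and C6 carries the difluoromethyl group. C6-C2 closes a five-membered ring of C1, C4, N9, C6 and C2, and the product has no formal charges. C4-C1 rises to a double bond, C1-C2 drops to a single bond, and a double bond now joins N9 and C6. C2 is a ring methylene between C1 and C6. The geometries come from B3LYP-D3(BJ)/def2-SVP; the barriers, electronic energies in the gas phase, count from the reactant at its lowest located minimum. This step's barrier is 14.7 kcal/mol at B3LYP/def2-SVP and 13.8 kcal/mol at B3LYP-D3(BJ)/def2-SVP: it moves by -0.9 kcal/mol. The moves of 145 steps computed alike in its class have the median -1.1 kcal/mol; eight of ten moves range from -2.5 kcal/mol to -0.3 kcal/mol: this step lies inside that span. The median move of the class, -1.1 kcal/mol, falls short of the allowance in size, so the allowance weighs more; the class's median added to the barrier at B3LYP/def2-SVP estimates the barrier at B3LYP-D3(BJ)/def2-SVP for a next step computed alike, 1.4 kcal/mol being the allowance: eight of ten or more of the counted steps lay inside. Left as they are, this step's two barriers are 0.9 kcal/mol apart; the sum with the median is 13.6 kcal/mol, 0.2 kcal/mol the distance left: within the allowance. This step is one of the 145 steps counted.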